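Which way round does `CC(C)=[S+][O-]` add across `C#Cc1ccc(Cl)cc1`, and can the calculation tell the two orientations apart?

Start with the atoms. In `C[C:6](C)=[S+:9][O-:8]`, C6 carries two methyl groups and a double bond to S9, and S9 carries O8, with formal charges of plus on S9 and minus on O8. In `Clc1ccc([C:2]#[CH:4])cc1`, C2 carries the chlorophenyl ring, C4 is the terminal carbon with its hydrogen, and C2-C4 is the triple bond. The chain C6, S9, O8 has two ends and the alkyne has two carbons, so two pairings exist.

One pairing is drawn `C[C:6](C)=[S+:9][O-:8].Clc1ccc([C:2]#[CH:4])cc1>>C[C:6]1(C)[S:9][O:8][C:2](c2ccc(Cl)cc2)=[CH:4]1`. This is the substituted carbon at oxygen path: C6-C4 and O8-C2 form. The other is `C[C:6](C)=[S+:9][O-:8].Clc1ccc([C:2]#[CH:4])cc1>>C[C:6]1(C)[S:9][O:8][CH:4]=[C:2]1c1ccc(Cl)cc1`, the substituted carbon at carbon path: C6-C2 and O8-C4 form.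

Easy to mix up when I reread this: C6 is the carbon with the two methyl groups, and C2 is the alkyne carbon with the ring. The path names refer to C2, whose new bond goes to O8 on one path and to C6 on the other. In the substituted carbon at oxygen product, C6 is joined to C4, which keeps its hydrogen. In the substituted carbon at carbon product, C6 is joined to C2, so the carbon with the two methyl groups lands next to the carbon carrying the chlorophenyl ring.

Each product has a ring of five atoms: C6, S9, O8 and the two alkyne carbons. C6-S9 drops to a single bond on both paths, and C2-C4 is drawn triple on the left and double on the right. S9 keeps both C6 and O8 as neighbours, and the formal charges are gone from both products.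

Open points: how far has each new bond come at each transition state? How high is each barrier? And what separates the two closed rings?

Take the substituted carbon at oxygen path. The optimised saddle point has 2.05 Å for C6-C4 and 2.47 Å for O8-C2 at the transition state of the substituted carbon at oxygen path. A note on the convention for bond changes: bond orders are Wiberg bond orders in the IAO basis, at B3LYP-D3(BJ)/def2-SVP. Here, C6-C4 stands at 43% of its change in bond order at the transition state of the substituted carbon at oxygen path, and O8-C2 stands at 19% of its change in bond order. Which of the two has come further on this path? C6-C4 is further along than O8-C2 at the transition state of the substituted carbon at oxygen path.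

Now the other orientation, where the two alkyne carbons trade places. The optimised structure has 2.49 Å for C6-C2 and 1.89 Å for O8-C4 at the transition state of the substituted carbon at carbon path. On the bond orders, C6-C2 stands at 25% of its change in bond order, and O8-C4 stands at 39% of its change in bond order.

The shape is shared: on both paths the reacting atoms form a ring of five atoms at the transition state. And where along the path does that saddle point sit? The transition state is early in both paths.

How high are the two barriers? The convention for everything below: the setting, unless another is named: electronic energy, ωB97M-V/def2-TZVP//B3LYP-D3(BJ)/def2-SVP, the gas phase, with a barrier measured from the separated molecules. In the calculation, the barrier in electronic energy above the separated molecules at ωB97M-V/def2-TZVP//B3LYP-D3(BJ)/def2-SVP in the gas phase on the substituted carbon at carbon path, 23.7 kcal/mol, and that on the substituted carbon at oxygen path, 23.5 kcal/mol, are about the same. Set side by side, the barrier in electronic energy above the separated molecules at ωB97M-V/def2-TZVP//B3LYP-D3(BJ)/def2-SVP in the gas phase of the substituted carbon at oxygen path and that of the substituted carbon at carbon path lie 0.2 kcal/mol apart, which counts as about the same. Does the calculation name one orientation, then? The substituted carbon at oxygen path and the substituted carbon at carbon path lie too close to name a winner.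

The closed rings are a separate question from the saddle points. How do the two product sides compare? The reaction energy in electronic energy between the separate, relaxed molecules of the two sides at ωB97M-V/def2-TZVP//B3LYP-D3(BJ)/def2-SVP in the gas phase on the substituted carbon at oxygen path, -48.7 kcal/mol, is lower than that on the substituted carbon at carbon path, -45.2 kcal/mol.

Last line for my notes, back to the barriers, now with the energies that came with the geometries: the barrier in electronic energy above the separated molecules at B3LYP-D3(BJ)/def2-SVP in the gas phase on the substituted carbon at carbon path, 12.4 kcal/mol, and that on the substituted carbon at oxygen path, 12.7 kcal/mol, are about the same.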